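Two groups flank the reacting atoms of `C=[C:4](C)[O:1][NH:3]CC`, which gives `C=[C:4](C)[N@@H+:3](CC)[O-:1]`: an ethyl group on N3 and, on C4, a methyl group beside a methylene end. The steps of one class all share one pattern of changing bonds between the same elements; in this step a carbon-nitrogen bond forms and a carbon-oxygen bond breaks; the members are steps that start from one molecule, taken from two public data sets and computed anew. The class takes in which changing bonds share an atom and leaves out all else in a structure; in size the members go up to 10 non-hydrogen atoms. In the reactant, O1 links the two halves of the molecule through single bonds, one to C4 and one to N3. C4 is the substituted carbon of the double bond, and it bears no hydrogen: its three neighbours are the methylene carbon, the methyl carbon and O1. N3 bears one hydrogen, and the reactant carries no formal charges. The atom shared by the two changing bonds is C4. In the same step, N3-C4 forms and C4-O1 breaks. The new bond places the carbon of the double bond directly on nitrogen. N3 now bears four different substituents, namely C4, O1, the ethyl group and its hydrogen, together with a formal positive charge, and the product is drawn with one defined configuration at that atom. O1 has N3 as its sole neighbour and bears a formal negative charge. In this class one molecule passes through the saddle point; level, geometries and harmonic frequencies: B3LYP-D3(BJ)/def2-SVP, gas phase; both barriers count from the minimum at the reactant end of the path. At absolute zero the vibrations still hold energy, the zero-point energy; its change up to the saddle point corrects the electronic barrier. -1.5 kcal/mol: that is the correction of this step, whose barrier is 54.9 kcal/mol in electronic energy and 53.4 kcal/mol with zero-point energy. The class is counted over 111 steps: their median correction is -1.9 kcal/mol, and four in five of them fall between -2.2 kcal/mol and -1.4 kcal/mol; the step told here lies inside that range. For a further step of the class: its electronic barrier less 1.9 kcal/mol, margin 0.5 kcal/mol: enough in at least four of five counted steps. What the median correction gives here, 53.0 kcal/mol, misses the computed 53.4 kcal/mol by 0.4 kcal/mol: inside the margin.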